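In `CC(C)C[C:9]1=[CH:6][C@@H:2](C)[O:7][C:1](=O)[CH2:3]1>>CC(C)C[C:9](/[CH:6]=[CH:2]/C)=[CH2:3].O=[C:1]=[O:7]`, the bonds that have to be broken are C3-C1 and C2-O7. The step drawn here, read from left to right, is a retro-hetero-Diels-Alder loss of carbon dioxide from a 3,6-dihydro-2-pyranone to a diene. The left side holds one molecule, a six-membered cyclic ester. In it, O7 is the ring oxygen, and C1 is the carbonyl carbon, bonded to O7, to C3 and to an oxygen outside the ring. C2 is a stereocentre that carries a methyl group and one hydrogen besides O7 and C6. C3 is a methylene carbon between C1 and C9. C9 carries an isobutyl group and is doubly bonded to C6, which carries one hydrogen. The right side holds two molecules. One is carbon dioxide, made up of C1, O7 and the carbonyl oxygen. The other is an open-chain diene with the carbon sequence C3, C9, C6, C2, in which C3 is a methylene end. No two atoms that are unbonded on the left are joined on the right: each new bond is a second bond between atoms already linked. C3-C9 rises to a double bond, C6-C2 rises to a double bond, and O7-C1 rises to a double bond, while C9-C6 drops to a single bond. The C6-C2 double bond is drawn trans.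

A reaction energy is the difference between the separate, relaxed molecules of the two sides; all energies are electronic energies in the gas phase; only the level of the energy changes: the geometries are those of B3LYP-D3(BJ)/def2-SVP. The reaction energy of this step is -0.5 kcal/mol at B3LYP/def2-SVP, 4.3 kcal/mol at B3LYP-D3(BJ)/def2-SVP: the reaction energy shifts by +4.8 kcal/mol; the reaction energy's sign turns between the two levels. Within the class, over 492 counted steps, shifts run from +3.6 kcal/mol to +5.9 kcal/mol in eight cases of ten, with a median of +4.3 kcal/mol; this step is among those counted and lies inside that span. On a further step of the class, its reaction energy at B3LYP/def2-SVP plus 4.3 kcal/mol stands for the one at B3LYP-D3(BJ)/def2-SVP, with a margin of 1.6 kcal/mol, as far as that span reaches from the median; such a margin covers the move from one level to the other and says nothing of the error left at the second. This step by the rule: -0.5 kcal/mol plus 4.3 kcal/mol comes to 3.8 kcal/mol; at B3LYP-D3(BJ)/def2-SVP the calculation gives 4.3 kcal/mol; 0.5 kcal/mol apart, inside the margin.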